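Take the reaction as drawn and ask what sits on its reacting atoms: `O=C[c:1]1nc[cH:8][n:9][n:5]1.CC(C)(C)C[C:2]#[CH:4]>>CC(C)(C)C[c:2]1[cH:8]cn[c:1](C=O)[cH:4]1.[N:9]#[N:5]`. What is the molecule on the left? `O=C[c:1]1nc[cH:8][n:9][n:5]1` is a triazine, a six-membered ring with three nitrogen atoms, and it carries a formyl group on C1. In the ring, C1 lies between N5 and the unlabelled nitrogen. C8 stands opposite C1 and bears one hydrogen, with N9 as one neighbour and an unlabelled ring carbon as the other. N5 and N9 are neighbours and bear no substituent. And the partner? `[CH:4]#[C:2]CC(C)(C)C` is a terminal alkyne: C4 bears a hydrogen, and C2 bears a neopentyl group, a methylene carrying a tert-butyl group.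

The step drawn here, read from left to right, is a Diels-Alder reaction of a triazine or pyridazine with an alkyne in which dinitrogen leaves in the same kinetic step. From the saddle point the path followed at this level leads down to the aromatic ring and dinitrogen and passes the bicyclic adduct's geometry without stopping at a minimum.

Which bonds change? C1-C4 forms, joining the hydrogen-bearing alkyne carbon to the formyl-bearing ring carbon. C8-C2 forms, joining the neopentyl-bearing alkyne carbon to the ring carbon opposite. C1-N5 breaks, and N9-C8 breaks. N5 and N9 leave the ring still bonded to each other, as `[N:9]#[N:5]`. And what is new in `CC(C)(C)C[c:2]1[cH:8]cn[c:1](C=O)[cH:4]1`? It has a pyridine ring in which C4 and C2 stand where N5 and N9 stood, and C4-C2, a triple bond in the alkyne, is now a bond of that ring. C1 now bears the formyl group and C4, C2 bears the neopentyl group and C8, and C4 and C8 bear one hydrogen each.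

The two barriers told here count from the separated molecules; in this class two molecules meet at the saddle point; all at B3LYP-D3(BJ)/def2-SVP, geometries and harmonic frequencies too, as ideal gases at 298.15 K and 1 atm each. A Gibbs free energy of activation adds to the electronic barrier the changes in zero-point energy, thermal enthalpy and, times minus the temperature, entropy. In free energy the barrier of this step reads 32.2 kcal/mol, in electronic energy 18.9 kcal/mol: they differ by the correction, +13.3 kcal/mol. The entropy term alone comes to +13.2 kcal/mol: at the saddle point two molecules move as one unit, and free motion has turned into vibration. 296 of this class's steps give a median correction of +14.1 kcal/mol; their middle four fifths span +12.9 kcal/mol to +15.4 kcal/mol; the step told here lies inside that range. Expect a further step's barrier in free energy to be its electronic barrier plus 14.1 kcal/mol, with a margin of 1.3 kcal/mol, as in at least four of five counted steps of the class. Tried on this step: 18.9 kcal/mol and 14.1 kcal/mol add up to 33.0 kcal/mol; the calculation gives 32.2 kcal/mol: 0.8 kcal/mol off, inside the margin.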